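The starting molecule is a three-membered epoxide ring carrying a chain of two conjoined alkyne units that ends in a terminal alkyne hydrogen; the product is a five-membered oxygen ring holding two cumulated double bonds, with the terminal alkyne group still attached. The labelled reaction is `C#C[C:5]#[C:2][C@H:9]1C[O:4]1>>C#C[C:5]1=[C:2]=[CH:9]C[O:4]1`. As drawn, C5-O4 forms and C9-O4 breaks, and the reacting atoms make a ring of four atoms at the transition state.

Reactant end of the path, transition state, product end: in that order, the Wiberg orders (IAO basis, at B3LYP-D3(BJ)/def2-SVP) of the bonds that change: C5-O4 0.04, 0.44, 1.18; C9-O4 0.92, 0.36, 0.13; C5-C2 2.60, 1.95, 1.30; C2-C9 1.07, 1.38, 1.60. C9-O4 is the epoxide bond between the ring oxygen and the carbon that bears the diyne chain, while C5-O4 joins that oxygen to the alkyne carbon two atoms along the chain; in the calculation, of the bonds that form or break, C9-O4, which breaks, has come furthest at the transition state, 71% of its change in bond order, and C5-O4, which forms, least, 36%. Over the bonds that form or break (C5-O4 and C9-O4), and not over those that only change their order, the synchronicity at the transition state comes to 0.67; at 1 all of them would have gone through the same share of their change in bond order.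

Atom by atom, the IAO charge, at B3LYP-D3(BJ)/def2-SVP, in e at the reactant end of the path, the transition state, the product end: C5 -0.04, 0.13, 0.29; C2 -0.02, -0.20, -0.41; C9 0.06, 0.08, -0.08; O4 -0.38, -0.47, -0.26. C2 is the alkyne carbon bonded directly to the epoxide carbon C9, and it becomes the central carbon of the cumulated unit in the product ring; among the labelled atoms C2 has become more negative by 0.18 e on the way to the transition state, more than any other. C5 is its partner in the inner triple bond, flanked on the other side by the terminal alkyne group, and it is the carbon that receives the oxygen; on the way to the transition state C5 has become more positive by 0.17 e: the largest such shift among the labelled atoms. Reactant end of the path, transition state, product end: in that order, the sum of the Wiberg orders of the changing bonds that end at one atom: C2 (C5-C2 and C2-C9): 3.67, 3.33, 2.90, the transition state's neither the lowest nor the highest of the three by as much as 0.10; C5 (C5-O4 and C5-C2): 2.64, 2.39, 2.48, the transition state's neither the lowest nor the highest of the three by as much as 0.10.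

For the passage of O4 from the epoxide carbon to the alkyne carbon through the four-atom ring, the computed path shows a barrier of 69.6 kcal/mol in electronic energy above the minimum at the reactant end of the path at ωB97M-V/def2-TZVP//B3LYP-D3(BJ)/def2-SVP in the gas phase.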